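In the azide `CS(=O)(=O)[N:6]=[N+:3]=[N-:8]`, N6 carries a methylsulfonyl group, N3 stands in the middle of the chain and N8 is the terminal nitrogen. In the alkene `CS(=O)(=O)[C:1](C)=[CH2:7]`, C1 carries a methyl group and a second methylsulfonyl group, while C7 is a bare methylene end. The step as drawn is `CS(=O)(=O)[N:6]=[N+:3]=[N-:8].CS(=O)(=O)[C:1](C)=[CH2:7]>>CS(=O)(=O)[N:6]1[N:3]=[N:8][CH2:7][C@:1]1(C)S(C)(=O)=O`. As drawn, from left to right, this step is a 1,3-dipolar cycloaddition of an azide to an alkene. Two bonds form: N6-C1 joins the substituted nitrogen to the substituted carbon, and N8-C7 joins the terminal nitrogen to the methylene end. N6-N3 drops to a single bond, and C1-C7 drops to a single bond. In the product, N6, N3, N8, C7 and C1 make up a five-membered ring, with the two sulfonyl groups on the neighbouring ring atoms N6 and C1.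

The saddle point and the minima on both sides were optimised at B3LYP-D3(BJ)/def2-SVP, in gas phase. At that saddle point the reacting atoms form a ring of five atoms. How high does the saddle point stand above the starting molecules, where does the product side end, and how far do these numbers differ from level to level? Unless the sentence names something else, read every energy as electronic energy at B3LYP-D3(BJ)/def2-SVP in the gas phase and every barrier as measured from the separated molecules. For the climb to the saddle point, the calculation gives a 6.1 kcal/mol barrier at B3LYP-D3(BJ)/def2-SVP in the gas phase, in electronic energy, above the separated molecules. The step as a whole comes out with a -30.8 kcal/mol reaction energy at B3LYP-D3(BJ)/def2-SVP in the gas phase, in electronic energy, between the separate, relaxed molecules of the two sides.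

Every further level is a single point on these structures. The first carries the same method name with another basis set and yields a 7.6 kcal/mol barrier at B3LYP-D3(BJ)/6-31G(d)//B3LYP-D3(BJ)/def2-SVP in the gas phase, in electronic energy, above the separated molecules. For the whole step, the same single points return a -28.7 kcal/mol reaction energy at B3LYP-D3(BJ)/6-31G(d)//B3LYP-D3(BJ)/def2-SVP in the gas phase, in electronic energy, between the separate, relaxed molecules of the two sides. Set against B3LYP-D3(BJ)/def2-SVP, B3LYP-D3(BJ)/6-31G(d)//B3LYP-D3(BJ)/def2-SVP raises the barrier, counted from the separated molecules, by 1.5 kcal/mol; both barriers are in electronic energy in the gas phase.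

Next come two levels that share one basis set. The first of the pair yields a 13.9 kcal/mol barrier at PBE0-D3(BJ)/def2-TZVP//B3LYP-D3(BJ)/def2-SVP in the gas phase, in electronic energy, above the separated molecules. Its single points on the two sides supply a -27.1 kcal/mol reaction energy at PBE0-D3(BJ)/def2-TZVP//B3LYP-D3(BJ)/def2-SVP in the gas phase, in electronic energy, between the separate, relaxed molecules of the two sides. Set against B3LYP-D3(BJ)/def2-SVP, PBE0-D3(BJ)/def2-TZVP//B3LYP-D3(BJ)/def2-SVP raises the barrier, counted from the separated molecules, by 7.8 kcal/mol; both barriers are in electronic energy in the gas phase. The second of the pair puts the saddle point at a 17.1 kcal/mol barrier at ωB97M-V/def2-TZVP//B3LYP-D3(BJ)/def2-SVP in the gas phase, in electronic energy, above the separated molecules. The whole step then stands at a -27.7 kcal/mol reaction energy at ωB97M-V/def2-TZVP//B3LYP-D3(BJ)/def2-SVP in the gas phase, in electronic energy, between the separate, relaxed molecules of the two sides. Set against B3LYP-D3(BJ)/def2-SVP, ωB97M-V/def2-TZVP//B3LYP-D3(BJ)/def2-SVP raises the barrier, counted from the separated molecules, by 11.0 kcal/mol; both barriers are in electronic energy in the gas phase.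

A last pair shares a different basis set. One member assigns the saddle point a 13.4 kcal/mol barrier at M06-2X/6-311+G(d,p)//B3LYP-D3(BJ)/def2-SVP in the gas phase, in electronic energy, above the separated molecules. For the whole step, it returns a -31.4 kcal/mol reaction energy at M06-2X/6-311+G(d,p)//B3LYP-D3(BJ)/def2-SVP in the gas phase, in electronic energy, between the separate, relaxed molecules of the two sides. Set against B3LYP-D3(BJ)/def2-SVP, M06-2X/6-311+G(d,p)//B3LYP-D3(BJ)/def2-SVP raises the barrier, counted from the separated molecules, by 7.3 kcal/mol; both barriers are in electronic energy in the gas phase. The other member assigns a 14.9 kcal/mol barrier at ωB97X-D/6-311+G(d,p)//B3LYP-D3(BJ)/def2-SVP in the gas phase, in electronic energy, above the separated molecules. Its figure for the whole step is a -29.9 kcal/mol reaction energy at ωB97X-D/6-311+G(d,p)//B3LYP-D3(BJ)/def2-SVP in the gas phase, in electronic energy, between the separate, relaxed molecules of the two sides. Set against B3LYP-D3(BJ)/def2-SVP, ωB97X-D/6-311+G(d,p)//B3LYP-D3(BJ)/def2-SVP raises the barrier, counted from the separated molecules, by 8.8 kcal/mol; both barriers are in electronic energy in the gas phase.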